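The structures as drawn set the case: `[CH:3]#[N+:7][NH-:5].c1coc([CH:4]=[O:8])n1>>c1coc([C@@H:4]2[NH:5][N:7]=[CH:3][O:8]2)n1`. The step drawn here, read from left to right, is a 1,3-dipolar cycloaddition of a nitrile imine to a carbonyl group. One molecule is the parent nitrile imine, and each of its two ends carries a single hydrogen as its only group. C3 is the carbon end, bonded to its hydrogen and joined to N7 by a triple bond. N7, the central atom, bears the formal positive charge and carries no hydrogen. N5, the nitrogen end, is bonded to N7 and to its hydrogen, and it bears the formal negative charge. The molecule as a whole is neutral.

The other molecule is an aldehyde. Its carbonyl carbon, C4, bears one hydrogen, the double bond to O8 and a five-membered oxazole ring. That ring is attached through its carbon that stands between the ring oxygen and the ring nitrogen. O8 carries nothing beyond its double bond to C4. The atoms of the oxazole ring carry no labels, and none of the ring's bonds is among those that change.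

Two bonds form. C3-O8 joins the carbon end of the nitrile imine to the carbonyl oxygen, and N5-C4 joins its nitrogen end to the carbonyl carbon. In the same step, C3-N7 drops from a triple to a double bond and O8-C4 drops to a single bond. N7-N5 is drawn as a single bond on both sides of the arrow. At the saddle point, the reacting atoms C3, N7, N5, C4 and O8 form a ring of five atoms.

The product is drawn free of formal charges, with a new five-membered ring that holds one oxygen and two nitrogens. C3 there bears its hydrogen and O8, and it is doubly bonded to N7. C4 is a stereocentre, drawn in one configuration, bearing hydrogen, O8, N5 and the oxazole ring.

In this class two molecules meet at the saddle point; level, geometries and harmonic frequencies: B3LYP-D3(BJ)/def2-SVP; ideal gases, 298.15 K, 1 atm each; barriers count from the separated molecules. Added here are the changes in zero-point energy and thermal enthalpy and the entropy term, which is minus the temperature times the change in entropy. In electronic energy 3.5 kcal/mol, in free energy 16.4 kcal/mol: this reaction's correction comes to +12.9 kcal/mol. Two molecules become one unit at the saddle point, so free motion turns into vibration: the entropy term alone comes to +12.1 kcal/mol. Four in five of 39 counted reactions of the class show a correction from +12.8 kcal/mol to +14.8 kcal/mol, median +13.7 kcal/mol; here it lies inside that range. A margin of 1.1 kcal/mol around the electronic barrier plus 13.7 kcal/mol took in at least four in five of these reactions: keep it for a further reaction. 3.5 kcal/mol plus 13.7 kcal/mol makes 17.2 kcal/mol; computed: 16.4 kcal/mol; the gap, 0.8 kcal/mol, lies inside the margin.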